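`C[NH:4][CH2:10][OH:7].N=[C:8]=[NH:2]`

The bonds to make, C8-H10 and N2-H7, and the bonds to break, C10-H10 and O7-H7, all have their heavy atoms labelled in `C[NH:4][CH2:10][OH:7].N=[C:8]=[NH:2]>>C[NH:4][CH:10]=[O:7].[H]/N=[CH:8]\[NH2:2]`. In this step, as in every member of its class, a carbon-hydrogen bond forms, a hydrogen-nitrogen bond forms, a carbon-hydrogen bond breaks, a hydrogen-oxygen bond breaks, a carbon-oxygen single bond becomes a double bond and a carbon-nitrogen double bond becomes a single bond; the members are steps that start from two molecules, all from a public data set and recomputed here. In the steps of one class the same bonds change and the same ones share an atom; the members have at most 8 non-hydrogen atoms.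

The left-hand molecule is methylaminomethanol. Its C10 carries O7, N4, H10 and one further hydrogen, O7 carries H7, and N4 carries a methyl group and its own hydrogen. The partner is the parent carbodiimide, with C8 sitting between two nitrogens and double-bonded to both. N2 is one of those nitrogens, and each of the two bears one hydrogen. H10 and H7 are the two hydrogens handed over, both going from the alcohol to the carbodiimide. C10-O7 rises to a double bond, and N2-C8 drops to a single bond. At the saddle point six of the seven named atoms form a ring, with N4 outside it. What comes out is a formamide, whose C10 now bears a double bond to O7 and a single hydrogen, along with formamidine, whose C8 now bears the former H10 and whose N2 is an amino nitrogen holding the former H7 beside the hydrogen it started with.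

On geometries from B3LYP-D3(BJ)/def2-SVP throughout: electronic energies in the gas phase, with barriers from the separated molecules. 24.3 kcal/mol at B3LYP-D3(BJ)/def2-SVP, 34.9 kcal/mol at ωB97M-V/def2-TZVP: this step's barrier moves by +10.6 kcal/mol between the two. The class's own record, 31 steps computed alike: a median move of +10.7 kcal/mol, eight of ten from +9.0 kcal/mol to +11.2 kcal/mol: this step lies inside that span. For a next step computed alike expect the barrier at ωB97M-V/def2-TZVP within 1.7 kcal/mol of its barrier at B3LYP-D3(BJ)/def2-SVP plus the class's median: of the steps counted, eight of ten or more bear that out. This step's own barriers, 24.3 kcal/mol at B3LYP-D3(BJ)/def2-SVP and 34.9 kcal/mol at ωB97M-V/def2-TZVP, differ by 10.6 kcal/mol; the class's median added gives a sum of 35.0 kcal/mol, 0.1 kcal/mol away: within the allowance. This step is itself among the 31 steps counted.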